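`C1(c2ccc(cc2C)F)C[C@@H]([C:8]([O-:5])=O)Sc2cc(Cl)ccc2N=1.C[CH2:2][Br:7]`

We have two bonds on the board, O5-C2 and C2-Br7, and here is the step as drawn: `C1(c2ccc(cc2C)F)C[C@@H]([C:8]([O-:5])=O)Sc2cc(Cl)ccc2N=1.C[CH2:2][Br:7]>>c1c(Cl)ccc2N=C(C[C@H](Sc12)[C:8]([O:5][CH2:2]C)=O)c1c(cc(F)cc1)C.[Br-:7]`. O5-C2 forms and C2-Br7 breaks. As drawn, the step is a substitution of halide by a carboxylate. Let us read the drawing slowly. The substrate carries its negative charge on O5, in the carboxylate group at C8, and in the products the negative charge stands on the bromide. The seven-membered ring with its sulfur and nitrogen appears on both sides, and so does the aryl group attached to it.

Now, what do we mean when we ask for the barrier of this step? How high is it, in which kind of energy, and counted from what? Let us take these questions one at a time.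

The energies and geometries rest on OrbMol v2 (a neural network potential). For our opening number, the scale is gas-phase electronic energy, from the separated molecules, except where stated. The calculation gives the saddle point a 3.5 kcal/mol barrier in electronic energy above the isolated molecules. The path was traced from one initial conformer.

Next we go from that bare energy to the kind that includes the vibrations. The soft vibrations need a word here. The treatment of low modes after Grimme gives each vibration an entropy between that of a harmonic oscillator and that of a free rotor, the softer the vibration the closer to the rotor, while zero-point energy and enthalpy stay harmonic. On this footing the saddle point carries a 16.9 kcal/mol barrier in free energy (298 K and 1 atm, low modes treated after Grimme) above the separated molecules. The barrier counted from the separated molecules climbs by 13.4 kcal/mol once free energy is used instead of electronic energy.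

What about the zero of the count? Two partners can be counted apart, or from the pair that they form. With that second zero, the same saddle point carries a 17.1 kcal/mol barrier in electronic energy above the partners' complex. From the complex of both partners the electronic barrier is 13.6 kcal/mol higher than from the separate molecules. We write one more entry beside it on the board, an 18.6 kcal/mol barrier in free energy above the complex of the two partners. The potential stands in for ωB97M-V with def2-TZVPD.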